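Student: When someone quotes "the barrier" for this ring losing carbon dioxide, which number do they mean?

Tutor: Start with the groups in the drawing: `C[C@@H:4]1[O:7][C:1](=O)[CH2:5][CH:3]=[C:2]1Oc1ccccc1>>C/[CH:4]=[C:2](/Oc1ccccc1)[CH:3]=[CH2:5].O=[C:1]=[O:7]`. C4 carries a methyl group and the ring oxygen O7. C2 carries the phenoxy group and a double bond to C3. C1 is the carbonyl carbon between O7 and C5, and C5 is a methylene group bonded to C3. The lactone ring has six atoms. C5-C1 breaks and C4-O7 breaks. C3-C2 drops to a single bond, while C2-C4, C5-C3 and O7-C1 each rise to a double bond.

As drawn, from left to right, this step is a retro-hetero-Diels-Alder loss of carbon dioxide from a 3,6-dihydro-2-pyranone to a diene.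

The forecaster reasoned that six electrons would move in one closed loop. It reasoned that the methyl group on C4 should help the step a little. The forecaster thought that the phenoxy group on C2 would lend some extra help as a donor. It expected neither group to lower the barrier dramatically. The forecaster argued that the ester group would have to be disturbed on the way out. It expected the loss of carbon dioxide to need strong heating. The forecaster reasoned that the whole step would trade two sigma bonds for a new carbon-carbon pi bond and the second carbon-oxygen double bond of carbon dioxide. It expected the conjugation of the diene to help as well. The forecaster judged that the step would run downhill in electronic energy.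

Now to your question, beginning with the convention. Unless something else is named, an energy here is an electronic energy at ωB97M-V/def2-TZVP on geometries from B3LYP-D3(BJ)/def2-SVP in the gas phase, and a barrier is counted from the reactant at its lowest located minimum.

On that footing, the step has a barrier of 51.4 kcal/mol in electronic energy above the reactant at its lowest located minimum at ωB97M-V/def2-TZVP//B3LYP-D3(BJ)/def2-SVP in the gas phase. The blind forecast of 37.0 kcal/mol for the barrier in electronic energy above the reactant at its lowest located minimum at ωB97M-V/def2-TZVP//B3LYP-D3(BJ)/def2-SVP in the gas phase came out 14.4 kcal/mol too low.

Everything that comes next belongs to this one saddle point, and the first thing we vary is the kind of energy. Zero-point energy is the energy of vibration that a molecule retains even in its lowest vibrational state. With that term included, the step has a barrier of 48.8 kcal/mol in electronic energy with zero-point energy above the reactant at its lowest located minimum at ωB97M-V/def2-TZVP//B3LYP-D3(BJ)/def2-SVP in the gas phase. Enthalpy comes next, with a barrier of 48.9 kcal/mol in enthalpy above the reactant at its lowest located minimum at ωB97M-V/def2-TZVP//B3LYP-D3(BJ)/def2-SVP in the gas phase. Free energy brings a barrier of 49.8 kcal/mol in free energy (harmonic, 1 atm) above the reactant at its lowest located minimum at ωB97M-V/def2-TZVP//B3LYP-D3(BJ)/def2-SVP in the gas phase. A separate treatment of the low modes gives a barrier of 49.1 kcal/mol in free energy (low modes after Grimme, 1 atm) above the reactant at its lowest located minimum at ωB97M-V/def2-TZVP//B3LYP-D3(BJ)/def2-SVP in the gas phase. The last choice of this kind is the standard state, and here the two treatments give a barrier of 49.8 kcal/mol in free energy (harmonic, 1 M) above the reactant at its lowest located minimum at ωB97M-V/def2-TZVP//B3LYP-D3(BJ)/def2-SVP in the gas phase and a barrier of 49.1 kcal/mol in free energy (low modes after Grimme, 1 M) above the reactant at its lowest located minimum at ωB97M-V/def2-TZVP//B3LYP-D3(BJ)/def2-SVP in the gas phase.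

The other thing to ask of any quoted barrier is where its count starts. The minimum at the reactant end of the path is a starting point of its own, and from there the step has a barrier of 50.7 kcal/mol in electronic energy above the minimum at the reactant end of the path at ωB97M-V/def2-TZVP//B3LYP-D3(BJ)/def2-SVP in the gas phase.

That leaves the place where the step leads.

The path shows a 3.1 kcal/mol reaction energy in electronic energy between the minima at the two ends of the path at ωB97M-V/def2-TZVP//B3LYP-D3(BJ)/def2-SVP in the gas phase.

The same two minima show a 1.4 kcal/mol reaction energy in electronic energy between the minima at the two ends of the path at B3LYP-D3(BJ)/def2-SVP in the gas phase.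

The two sides show a 4.2 kcal/mol reaction energy in electronic energy between the separate, relaxed molecules of the two sides at ωB97M-V/def2-TZVP//B3LYP-D3(BJ)/def2-SVP in the gas phase.

The blind forecast of -15.0 kcal/mol for the reaction energy in electronic energy between the separate, relaxed molecules of the two sides at ωB97M-V/def2-TZVP//B3LYP-D3(BJ)/def2-SVP in the gas phase came out 19.2 kcal/mol too low.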